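`C[C:6]([CH:8]=[CH2:9])=[CH2:5].N#C[C:4]#[C:3]C#N`

I start with the ring in which the bonds change. Six atoms make it at the saddle point: C5, C6, C8 and C9 come from the diene `C=CC(=C)C`, C3 and C4 from the alkyne `N#CC#CC#N`. I write the step out with its labels: `C[C:6]([CH:8]=[CH2:9])=[CH2:5].N#C[C:4]#[C:3]C#N>>C[C:6]1=[CH:8][CH2:9][C:4](C#N)=[C:3](C#N)[CH2:5]1`.

Now I go round bond by bond. C9-C4 forms. C5-C3 forms. Those are the two new bonds, one at each methylene end of the diene. C9-C8 drops to a single bond. C6-C5 drops to a single bond. C8-C6 rises to a double bond. The triple bond C4-C3 becomes the double bond of `C[C:6]1=[CH:8][CH2:9][C:4](C#N)=[C:3](C#N)[CH2:5]1`, with one cyano group on each of its two carbons. The methyl group stays on C6. I have named six bonds and six atoms. The product is a six-membered carbocycle holding two double bonds. I commit to that.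

Next I need an energy, and an energy needs a convention. Here it is: barriers are counted from the separated molecules; unless something else is named they are given in electronic energy, in the gas phase, at B3LYP-D3(BJ)/def2-SVP. The saddle point and the minima on both sides were optimised there, and every other level is a single point on those structures.

How high is the barrier at the geometry's own level? The calculation finds a barrier of 10.8 kcal/mol in electronic energy above the separated molecules at B3LYP-D3(BJ)/def2-SVP in the gas phase. And what lies on the product side? For that I get a -68.5 kcal/mol reaction energy in electronic energy between the separate, relaxed molecules of the two sides at B3LYP-D3(BJ)/def2-SVP in the gas phase.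

What do the other levels say of this same saddle point? I take them name by name. I begin with the one whose name lacks the D3(BJ) term: it yields a barrier of 19.0 kcal/mol in electronic energy above the separated molecules at B3LYP/def2-SVP//B3LYP-D3(BJ)/def2-SVP in the gas phase. As for the shift, going from B3LYP-D3(BJ)/def2-SVP to B3LYP/def2-SVP//B3LYP-D3(BJ)/def2-SVP, in electronic energy in the gas phase, raises the barrier, counted from the separated molecules, by 8.2 kcal/mol.

Then I change the basis set in the name. That single point has a barrier of 12.3 kcal/mol in electronic energy above the separated molecules at B3LYP-D3(BJ)/def2-TZVP//B3LYP-D3(BJ)/def2-SVP in the gas phase. Here going from B3LYP-D3(BJ)/def2-SVP to B3LYP-D3(BJ)/def2-TZVP//B3LYP-D3(BJ)/def2-SVP, in electronic energy in the gas phase, raises the barrier, counted from the separated molecules, by 1.5 kcal/mol.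

Now I turn to the two ωB97X-D names. With the first, going from B3LYP-D3(BJ)/def2-SVP to ωB97X-D/def2-SVP//B3LYP-D3(BJ)/def2-SVP, in electronic energy in the gas phase, raises the barrier, counted from the separated molecules, by 3.6 kcal/mol. With the second, going from B3LYP-D3(BJ)/def2-SVP to ωB97X-D/def2-TZVP//B3LYP-D3(BJ)/def2-SVP, in electronic energy in the gas phase, raises the barrier, counted from the separated molecules, by 5.4 kcal/mol.

One name is left. Its single point comes out with a barrier of 15.3 kcal/mol in electronic energy above the separated molecules at ωB97M-V/def2-TZVP//B3LYP-D3(BJ)/def2-SVP in the gas phase. The product side there shows a -72.2 kcal/mol reaction energy in electronic energy between the separate, relaxed molecules of the two sides at ωB97M-V/def2-TZVP//B3LYP-D3(BJ)/def2-SVP in the gas phase. For the barrier, going from B3LYP-D3(BJ)/def2-SVP to ωB97M-V/def2-TZVP//B3LYP-D3(BJ)/def2-SVP, in electronic energy in the gas phase, raises the barrier, counted from the separated molecules, by 4.5 kcal/mol.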